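What does this step do to its atoms, and what barrier comes with it?

Start with the groups on the reacting atoms, as the drawing has them: `C1CC1[N+:5](=[CH2:8])[O-:7].COC[N:6]=[CH2:4]>>COC[N:6]1[CH2:8][N:5](C2CC2)[O:7][CH2:4]1`. As drawn, from left to right, this step is a 1,3-dipolar cycloaddition of a nitrone to an imine. The nitrone's N5 bears a formal positive charge, a cyclopropyl group, a double bond to the methylene carbon C8 and a single bond to O7, and O7 bears the formal negative charge. The imine's N6 bears a methoxymethyl group and a double bond to the methylene carbon C4. C8 and C4 each carry two hydrogens. Two bonds form: C8-N6 joins the nitrone's carbon to the imine's nitrogen, and O7-C4 joins the nitrone's oxygen to the imine's carbon. C8-N5 drops to a single bond, and N6-C4 drops to a single bond. In the product, N5 and O7 carry no formal charge. The product's ring holds N6, C8, N5, O7 and C4, with C8 between the two nitrogens and C4 between N6 and O7.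

Every barrier here is an electronic energy at B3LYP-D3(BJ)/def2-SVP; the zero of every barrier is the separated molecules; no structure was relaxed in a solvent model: each such model acts on the gas-phase geometries as they are. In the gas phase this step's barrier is 4.4 kcal/mol; in a conductor-like polarizable continuum model of toluene it is 6.1 kcal/mol, a shift of +1.7 kcal/mol with the change of medium. Looking at all 63 counted steps of this class, eight of ten shifts lie from +1.2 kcal/mol to +2.5 kcal/mol, around a median of +1.9 kcal/mol; this step, itself counted, lies within that span. When a further step of the class is taken up, to get the barrier in the conductor-like model of toluene, add 1.9 kcal/mol to the one in the gas phase; the margin on that is 0.7 kcal/mol, the span's greatest distance from the median; the margin speaks of the shift alone and leaves open whether the continuum model is right. With this step's own numbers the rule reads 4.4 kcal/mol plus 1.9 kcal/mol, or 6.3 kcal/mol; the barrier computed in the conductor-like model of toluene is 6.1 kcal/mol; the two lie 0.2 kcal/mol apart, inside the margin; with nothing added the gap would be 1.7 kcal/mol.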